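Notes for later use on this step: `CC[N+:8](=[CH2:6])[O-:1].FC(F)[C:5]1=[CH:4]CCC1>>CC[N:8]1[CH2:6][C@:5]2(C(F)F)CCC[C@@H:4]2[O:1]1`.

The forecaster's first thought on seeing these structures was that both new bonds should grow in one event, at paces that need not match.

As drawn, from left to right, this step is a 1,3-dipolar cycloaddition of a nitrone to an alkene.

The ring that holds the reacting double bond sits under the dipole's middle atom, and the group on that ring's reacting carbon points away from that atom.

Before going on, I want the atoms straight. Partner A is `[CH2:6]=[N+:8]([O-:1])CC`, which bears O1, C6 and N8, and partner B is `FC(F)[C:5]1=[CH:4]CCC1`, which bears C4 and C5. In partner A, N8 carries an ethyl group and a formal positive charge, O1 carries a formal negative charge, and C6 is a methylene end double-bonded to N8. Partner B is a five-membered carbon ring with its double bond between C5 and C4. C5 carries the difluoromethyl group, C4 carries one hydrogen, and each of the two is also bonded to a ring methylene. Two bonds form: C6-C5 and O1-C4. C6-N8 drops to a single bond, and C5-C4 drops to a single bond. The product has a new five-membered ring of N8, C6, C5, C4 and O1, and that ring shares the C5-C4 edge with the carbon ring. N8 keeps its ethyl group, and C5 keeps the difluoromethyl group.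

Now the forecaster's reasoning on the lengths. The forecaster thought that C6 would be easy to reach and that O1 would act as the nucleophilic end. It reasoned that C5 would be the harder carbon to reach because it would become quaternary on taking the new carbon-carbon bond. The forecaster argued that the difluoromethyl group and the ring methylenes would push the approaching C6 away. C6-C5 should then be clearly the longer forming bond. O1-C4 should be shorter and more advanced, since it would form at the carbon with the hydrogen.

On the barrier, the forecaster judged that the trisubstituted ring double bond would add some cost. It reasoned that the difluoromethyl group would pull electron density out of the double bond and should help the oxygen engage. For the look of the transition state, the forecaster reasoned that both forming bonds would stay long and that the reactant shapes would stay near their relaxed forms. It concluded that the transition state should lie early.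

Now the calculation. In the calculation, the path has a single stage. How long is the carbon-carbon contact at the transition state? The optimised structure has C6-C5 at 2.18 Å at the transition state. The forecast of 2.32 Å for C6-C5 is 0.14 Å longer than the calculated value and counts as a hit.

And the contact to oxygen? Here the structure has O1-C4 at 2.09 Å. The forecast of 2.05 Å for O1-C4 is 0.04 Å shorter than the calculated value and counts as a hit. For scale, the closed ring has C6-C5 at 1.54 Å at the product end of the path and O1-C4 at 1.43 Å.

Lengths alone are hard to compare across different atom pairs, so bond orders come next. For these notes, the charges are IAO charges and the bond orders are of Wiberg's kind, in the IAO basis, at B3LYP-D3(BJ)/def2-SVP. The forming bonds show a bond order of 0.39 for C6-C5 at the transition state and a bond order of 0.37 for O1-C4. Inside the partners stand a bond order of 1.37 for C6-N8, a bond order of 1.42 for C5-C4 and a bond order of 1.20 for N8-O1. How far along is each forming bond? C6-C5 has made 40% of its change in bond order, and O1-C4 has made 38% of its change in bond order. At the transition state, C6-C5 and O1-C4 are about equally far along. The two forming bonds have made 39% of their change in bond order on average at the transition state. The blind forecast that the transition state would be early holds: the transition state is early.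

Frontier orbitals next. Partner A has the HOMO of partner A at -6.1 eV at B3LYP-D3(BJ)/def2-SVP and the LUMO of partner A at -0.7 eV at B3LYP-D3(BJ)/def2-SVP. Partner B has the HOMO of partner B at -7.1 eV at B3LYP-D3(BJ)/def2-SVP and the LUMO of partner B at -0.2 eV at B3LYP-D3(BJ)/def2-SVP. Pairing them across the two molecules: the gap from the HOMO of partner B to the LUMO of partner A at B3LYP-D3(BJ)/def2-SVP, 6.4 eV, is larger than the gap from the HOMO of partner A to the LUMO of partner B at B3LYP-D3(BJ)/def2-SVP, 5.9 eV.

Energies now, and the convention goes down once: unless something else is named, barriers are counted from the separated molecules and given in electronic energy, in the gas phase, at ωB97M-V/def2-TZVP//B3LYP-D3(BJ)/def2-SVP. The whole step, from the separate molecules to the bicyclic product, comes to a -38.5 kcal/mol reaction energy between the separate, relaxed molecules of the two sides, in electronic energy at ωB97M-V/def2-TZVP//B3LYP-D3(BJ)/def2-SVP in the gas phase.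

What does reaching the transition-state geometry cost each molecule? The electronic distortion energy of partner A at B3LYP-D3(BJ)/def2-SVP in the gas phase, 14.0 kcal/mol, is larger than that of partner B, 12.7 kcal/mol. Against that cost stands an electronic interaction energy of -19.3 kcal/mol between the two distorted partners at the transition state at B3LYP-D3(BJ)/def2-SVP in the gas phase. The 14.0 kcal/mol of electronic energy to distort partner A, the 12.7 kcal/mol of electronic energy to distort partner B and the electronic interaction energy of -19.3 kcal/mol between them add up to the barrier of 7.4 kcal/mol in electronic energy above the separated molecules at B3LYP-D3(BJ)/def2-SVP in the gas phase.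

The barrier to remember from this step is a 14.0 kcal/mol barrier above the separated molecules, in electronic energy at ωB97M-V/def2-TZVP//B3LYP-D3(BJ)/def2-SVP in the gas phase. The blind forecast of 16.0 kcal/mol for the barrier in electronic energy above the separated molecules at ωB97M-V/def2-TZVP//B3LYP-D3(BJ)/def2-SVP in the gas phase lies 2.0 kcal/mol over the calculated value and counts as a hit.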